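Both members share the nitrile oxide `CC[C:7]#[N+:4][O-:1]`, with an ethyl group on C7, a formal positive charge on N4 and a formal negative charge on O1. In the alkene `O=C/[CH:5]=[CH:8]/Cl`, C5 carries the aldehyde group and C8 carries a chlorine atom. In the alkene `O=C/[CH:5]=[CH:8]/C(F)(F)F`, C5 again carries the aldehyde group and C8 carries a trifluoromethyl group. Two bonds form, C7-C8 and O1-C5. The products `CC[C:7]1=[N:4][O:1][C@H:5](C=O)[C@H:8]1Cl` and `CC[C:7]1=[N:4][O:1][C@H:5](C=O)[C@H:8]1C(F)(F)F` each hold a five-membered ring of C7, N4, O1, C5 and C8. The varied group stands directly on C8, an atom that gains a bond.

The forecaster reasoned that the filled orbital of the dipole at C7 would meet the empty orbital of the alkene at C8. Whatever sits on C8 should then control how low that empty orbital lies. The lone pairs of the chloro group should push back into the alkene and raise that orbital somewhat. The forecaster thought that the trifluoromethyl group would pull density purely inductively and lower the orbital. It reasoned that this would make C8 more willing to accept the new bond. The forecaster expected a cost from the greater size of the trifluoromethyl group beside the ethyl group on C7. It judged that the ethyl group could turn away and that the electronic effect would outweigh that cost. The trifluoromethyl member should therefore have the lower barrier, and the forecaster guessed a figure for the gap.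

What follows is electronic energy at ωB97M-V/def2-TZVP on geometries from B3LYP-D3(BJ)/def2-SVP in the gas phase wherever nothing else is named, with each barrier counted from the separated molecules. The blind forecast that the trifluoromethyl member would have the lower barrier holds: the barrier in electronic energy above the separated molecules at ωB97M-V/def2-TZVP//B3LYP-D3(BJ)/def2-SVP in the gas phase for the chloro member, 11.8 kcal/mol, is higher than that for the trifluoromethyl member, 8.0 kcal/mol. On the size of the gap, the blind forecast of 1.5 kcal/mol for the gap by which the trifluoromethyl member would lie below the other, both barriers taken in electronic energy above the separated molecules at ωB97M-V/def2-TZVP//B3LYP-D3(BJ)/def2-SVP in the gas phase, came out 2.3 kcal/mol too small. Side by side, the barrier in electronic energy above the separated molecules at ωB97M-V/def2-TZVP//B3LYP-D3(BJ)/def2-SVP in the gas phase of the chloro member lies 3.8 kcal/mol above that of the trifluoromethyl member.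

The varied group stands on C8. The next bond to ask about is the one it forms with C7. C7-C8 at the transition state of the chloro member, 2.09 Å, is shorter than that bond at the transition state of the trifluoromethyl member, 2.17 Å. The other new bond starts at C5, the neighbour of C8. O1-C5 at the transition state of the trifluoromethyl member, 2.31 Å, is shorter than that bond at the transition state of the chloro member, 2.35 Å. Bond orders give a second view of the two transition states. By bond order is meant the Wiberg bond order in the IAO basis, at B3LYP-D3(BJ)/def2-SVP. The two members are about the same in the share of its change in bond order that C7-C8 has made and the share of its change in bond order that O1-C5 has made, all at the transition state. The transition state is early in both members. The step ends in the ring, and there the reaction energy in electronic energy between the separate, relaxed molecules of the two sides at ωB97M-V/def2-TZVP//B3LYP-D3(BJ)/def2-SVP in the gas phase for the chloro member, -45.6 kcal/mol, is higher than that for the trifluoromethyl member, -48.6 kcal/mol.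

Does the C7-C8 distance at the transition state go along with the barrier here?

In this pair the lower barrier in electronic energy above the separated molecules at ωB97M-V/def2-TZVP//B3LYP-D3(BJ)/def2-SVP in the gas phase goes with the longer C7-C8 distance at the transition state.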